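Notes on one change. Both reactions use the same dipole, `C[C:5](C)=[N+:4]=[N-:3]`, a diazo compound whose carbon C5 carries two methyl groups and is bonded to N4, with N3 at the terminal end. The alkyne of the first member is `[CH:7]#[C:9]CCC(=O)OC`, that of the second `[CH:7]#[C:9]CC(C)(C)C`. Both alkynes are terminal: C7 carries the hydrogen and C9 carries a methylene group. That methylene is where the two differ. On it sits a (methoxycarbonyl)methyl group in one member and a tert-butyl group in the other. So the change stands on neither reacting carbon; it stands one atom away from C9. Written out for the first member, the reaction is `C[C:5](C)=[N+:4]=[N-:3].COC(=O)CC[C:9]#[CH:7]>>COC(=O)CC[C:9]1=[CH:7][N:3]=[N:4][C:5]1(C)C`. The new bonds are C5-C9 and N3-C7, and they close a ring of five atoms: C5, N4, N3, C7 and C9. The tert-butyl member closes the same ring and gives `CC(C)(C)CC1=CN=NC1(C)C`.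

From these structures the forecaster reasoned that neither group would conjugate with the alkyne. The forecaster thought that any electronic effect would reach C9 only inductively and would be small. The ester chain should pull slightly on the alkyne and make it a marginally better partner for a nucleophilic diazo compound. The tert-butyl group should push weakly, and it should cost a small penalty as the two methyl groups of C5 approach C9. The forecaster concluded that the (methoxycarbonyl)methyl member would have the lower barrier, and it guessed the size of the gap as well.

What follows is electronic energy at ωB97M-V/def2-TZVP on geometries from B3LYP-D3(BJ)/def2-SVP in the gas phase, with each barrier counted from the separated molecules, wherever nothing else is named. On the order of the two barriers, the blind forecast that the (methoxycarbonyl)methyl member would have the lower barrier holds: the barrier in electronic energy above the separated molecules at ωB97M-V/def2-TZVP//B3LYP-D3(BJ)/def2-SVP in the gas phase for the (methoxycarbonyl)methyl member, 12.9 kcal/mol, is lower than that for the tert-butyl member, 14.2 kcal/mol. Set side by side, the barrier in electronic energy above the separated molecules at ωB97M-V/def2-TZVP//B3LYP-D3(BJ)/def2-SVP in the gas phase of the tert-butyl member lies 1.3 kcal/mol above that of the (methoxycarbonyl)methyl member. The blind forecast of 1.5 kcal/mol for the gap by which the (methoxycarbonyl)methyl member would lie below the other, both barriers taken in electronic energy above the separated molecules at ωB97M-V/def2-TZVP//B3LYP-D3(BJ)/def2-SVP in the gas phase, came out 0.2 kcal/mol too large, which counts as a hit.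

Now each transition state, one forming bond at a time. C9 carries the chain through its methylene. The bond to ask about next is C5-C9, with N3-C7 beside it. The (methoxycarbonyl)methyl member has 2.30 Å for C5-C9 and 2.30 Å for N3-C7 at the transition state of the (methoxycarbonyl)methyl member. The tert-butyl member has 2.32 Å for C5-C9 and 2.26 Å for N3-C7 at the transition state of the tert-butyl member. By bond order is meant the Wiberg bond order in the IAO basis, at B3LYP-D3(BJ)/def2-SVP. The two members are about the same in the C5-C9 distance, the mean share of their change in bond order that the two forming bonds have made and the synchronicity, all at the transition state.

That leaves N3-C7, at the alkyne carbon that carries the hydrogen. Bond by bond, N3-C7 at the transition state of the (methoxycarbonyl)methyl member, 2.30 Å, is longer than that bond at the transition state of the tert-butyl member, 2.26 Å. As for the position along the path, the transition state is early in both members. At the end of the path, the reaction energy in electronic energy between the separate, relaxed molecules of the two sides at ωB97M-V/def2-TZVP//B3LYP-D3(BJ)/def2-SVP in the gas phase for the tert-butyl member, -57.5 kcal/mol, is higher than that for the (methoxycarbonyl)methyl member, -60.5 kcal/mol. Finally, the pair of barriers once more: the barrier in electronic energy above the separated molecules at B3LYP-D3(BJ)/def2-SVP in the gas phase for the tert-butyl member, 11.4 kcal/mol, is higher than that for the (methoxycarbonyl)methyl member, 9.6 kcal/mol.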